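I start with the bonds in `[CH2:8]=[CH:3]CN(c1ccc(-c2nc3[nH]ncc3[nH]2)c([c:4]1)C)C(=O)Nc1c(c(ccc1)Cl)Cl>>[nH]1c2nc(-c3c(C)[c:4]4c(N(C(=O)Nc5cccc(c5Cl)Cl)C[CH:3][CH2:8]4)cc3)[nH]c2cn1`. C8-C4 has to form. C8-C3 turns into a single bond. As drawn, one bond forms and none breaks. What happens here is an attack of an aryl radical on an allyl group that closes a six-membered ring.

Now the neighbours. C4 is a ring carbon and carries the radical site. One of its ring neighbours bears the methyl group. The other bears a nitrogen. That nitrogen holds a carbonyl group and the allyl chain. I trace the chain: a methylene, then C3, then C8 at its terminus. In the product, C4 and C8 are bonded and C3 carries the radical centre. The new ring holds C4, C8, C3, the methylene, the nitrogen and the ring carbon bearing that nitrogen.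

I write down what is open. How far apart are C8 and C4 at the saddle? How much has C8-C3 stretched there? What is the barrier? What reaction energy goes with the step?

I take the forming bond. The computation shows C8-C4 at 2.30 Å at the saddle, against C8-C4 measuring 1.51 Å at the path's product end.

Now the other bond. I set three pictures side by side: C8-C3 measuring 1.32 Å at the path's reactant end, C8-C3 measuring 1.35 Å in the transition state and C8-C3 measuring 1.49 Å at the end of the path.

On to the height, and I fix my terms: the scale is gas-phase electronic energy, from the reactant-side minimum. A neural network potential named OrbMol v2 gave energies and geometries. The step has a barrier that comes to 4.7 kcal/mol. Last, I note a reaction energy that comes to -37.0 kcal/mol from one end of the path to the other. The path was followed from a single starting conformer. The potential aims to copy ωB97M-V with def2-TZVPD.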